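Which groups sit on the reacting atoms? Take the cyclopropyl member first, drawn as `[CH2:6]=[S+:3][O-:8].O=C(C1CC1)[CH:1]=[CH2:4]>>O=C(C1CC1)[C@@H:1]1[O:8][S:3][CH2:6][CH2:4]1`. One partner is `[CH2:6]=[S+:3][O-:8]`. Here C6 is a bare methylene end, double-bonded to S3, and S3 also carries O8, with a formal positive charge on S3 and a formal negative charge on O8. The other partner is `O=C(C1CC1)[CH:1]=[CH2:4]`. Its C4 is a terminal methylene end, and C1 carries one hydrogen and the carbonyl carbon.

Which bonds change? Two bonds form, C6-C4 and O8-C1. The C4-C1 double bond drops to a single bond, and the C6-S3 double bond drops to a single bond. The atoms C1, C4, C6, S3 and O8 close into one ring, and the ketone stays outside it as a substituent on C1, as in `O=C(C1CC1)[C@H]1CCSO1`. All five members share this change, and in each of them the reacting atoms form a ring of five atoms at the transition state.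

What differs from member to member? Only the group on the carbonyl carbon, next to C1 and bonded to none of the reacting atoms. Besides the cyclopropyl ketone, the series holds the 2-furyl ketone `C=CC(=O)c1ccco1`, the vinyl ketone `C=CC(=O)C=C`, the isopropyl ketone `C=CC(=O)C(C)C` and the tert-butyl ketone `C=CC(=O)C(C)(C)C`. The vinyl and 2-furyl groups are attached through a doubly bonded carbon. The cyclopropyl, isopropyl and tert-butyl groups are attached through a saturated carbon, which belongs to a ring of three atoms in the first of these and carries methyl groups in the other two.

What might such a remote group do to the barrier? The forecaster reasoned that the barrier would depend mainly on how strongly the acyl group pulls on the double bond. The vinyl group should extend the unsaturated system and should give the lowest barrier. The forecaster judged that the tert-butyl group would donate slightly less than the isopropyl group, and that its barrier would be a little below the isopropyl one. The cyclopropyl group should push electrons into the carbonyl through its bent bonds and should raise the barrier. The forecaster expected that the electron-rich 2-furyl ring would donate strongly, and that this ketone would be the poorest acceptor with the highest barrier.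

How high is the climb for each member? Barriers are counted from the separated molecules; unless something else is named they are given in electronic energy, in the gas phase, at ωB97M-V/def2-TZVP//B3LYP-D3(BJ)/def2-SVP. The blind forecast that the barriers would rise in the order the vinyl member, the tert-butyl member, the isopropyl member, the cyclopropyl member and the 2-furyl member stays open: the calculation does not settle it: in rising order of the barrier in electronic energy above the separated molecules at ωB97M-V/def2-TZVP//B3LYP-D3(BJ)/def2-SVP in the gas phase: the isopropyl member, 14.0 kcal/mol, and the tert-butyl member, 14.0 kcal/mol, and the vinyl member, 14.4 kcal/mol, and the cyclopropyl member, 14.5 kcal/mol, and the 2-furyl member, 14.8 kcal/mol, about the same. The spread across the series comes to a range of 0.8 kcal/mol between the lowest and the highest value of the barrier in electronic energy above the separated molecules at ωB97M-V/def2-TZVP//B3LYP-D3(BJ)/def2-SVP in the gas phase in the series. The second set of barriers has a range of 1.5 kcal/mol between the lowest and the highest value of the barrier in electronic energy above the separated molecules at B3LYP-D3(BJ)/def2-SVP in the gas phase in the series.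

Does the reaction energy move from member to member along with the barrier? In rising order of the reaction energy in electronic energy between the separate, relaxed molecules of the two sides at ωB97M-V/def2-TZVP//B3LYP-D3(BJ)/def2-SVP in the gas phase: the cyclopropyl member, -37.4 kcal/mol, and the isopropyl member, -37.4 kcal/mol, and the vinyl member, -37.1 kcal/mol, about the same; the tert-butyl member, -35.9 kcal/mol, and the 2-furyl member, -35.4 kcal/mol, about the same.

How far have the reacting atoms come at the saddle point? The bond orders are of Wiberg's kind, in the IAO basis, at B3LYP-D3(BJ)/def2-SVP. The transition state is early in all five members. The optimised structures have 2.06 Å for C6-C4 and 2.43 Å for O8-C1 at the transition state of the cyclopropyl member, 2.06 Å for C6-C4 and 2.43 Å for O8-C1 at the transition state of the 2-furyl member and 2.06 Å for C6-C4 and 2.44 Å for O8-C1 at the transition state of the vinyl member. The remaining two have 2.06 Å for C6-C4 and 2.41 Å for O8-C1 at the transition state of the isopropyl member and 2.05 Å for C6-C4 and 2.44 Å for O8-C1 at the transition state of the tert-butyl member.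

Which of the two new bonds has covered the greater share of its way? At the transition state of the vinyl member, C6-C4 is further along than O8-C1. In figures, C6-C4 has covered 46% of the way to its product bond order at the transition state of the vinyl member, and O8-C1 has covered 22% of the way to its product bond order. Turning to the isopropyl member, C6-C4 has covered 46% of the way to its product bond order at the transition state of the isopropyl member, and O8-C1 has covered 24% of the way to its product bond order.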